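`CCC[C:8]1=[C:2](C#N)[C:4](=[O:3])[C:6](=[O:5])[O:1]1>>CCC[C:8]([C:2](C#N)=[C:4]=[O:3])=[O:1].[C-:6]#[O+:5]`

`N#Cc1cccc([C:8]2=[C:2](C#N)[C:4](=[O:3])[C:6](=[O:5])[O:1]2)c1>>N#Cc1cccc([C:8]([C:2](C#N)=[C:4]=[O:3])=[O:1])c1.[C-:6]#[O+:5]`

Each of the two reactions drawn here, read from left to right, is a loss of carbon monoxide from a furan-2,3-dione to an alpha-oxoketene.

The single change between the two structures is the group on C8: the propyl member carries a straight three-carbon chain there, and the 3-cyanophenyl member a benzene ring with a cyano group of its own, meta to the bond to C8. Everything else in the two reactants is drawn alike. Each reactant is a five-membered ring with one oxygen in it. Going round that ring from O1, C6 is a carbonyl carbon bearing O5, C4 is a carbonyl carbon bearing O3, C2 carries a cyano group, and C8 closes back to O1; C2 and C8 share the double bond. In both members the same two bonds break, O1-C6 and C6-C4, and this cuts C6 out of the ring along with O5. No link forms between atoms that were apart. O1-C8 rises to a double bond, C2-C8 drops to a single bond, C4-C2 rises to a double bond, and C6-O5 rises to a triple bond. C8, the seat of the changed group, keeps all its neighbours; it stands next to O1, an atom that loses a bond. The products are carbon monoxide, made of C6 and O5, and the alpha-oxoketene, in which C2 holds the cyano group, C8 is a ketone carbon bearing O1 and the changed group, and C4 with O3 forms the ketene end.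

Both levels use one set of geometries, optimised at B3LYP-D3(BJ)/def2-SVP; the kind of energy and the medium stay the same throughout: electronic energy, in the gas phase; no lower barrier is named where the two lie within 1.0 kcal/mol; for either member a barrier is the height above the reactant at its lowest located minimum. At B3LYP-D3(BJ)/def2-SVP, the propyl member has a barrier of 28.5 kcal/mol and the 3-cyanophenyl member one of 31.2 kcal/mol; the gap is 2.7 kcal/mol, and the lower barrier is the propyl member's. The barriers at ωB97M-V/def2-TZVP are 27.0 kcal/mol for the propyl member and 27.9 kcal/mol for the 3-cyanophenyl member; with 0.9 kcal/mol between the two, the barriers are too close to call. Going from B3LYP-D3(BJ)/def2-SVP to ωB97M-V/def2-TZVP, the barrier of the propyl member moves by -1.5 kcal/mol, that of the 3-cyanophenyl member by -3.3 kcal/mol; the gap between the two, counted as the 3-cyanophenyl member's barrier less the propyl member's, changes from +2.7 kcal/mol to +0.9 kcal/mol, by 1.8 kcal/mol. Among 365 counted pairs that 258 reactions of the class form, a gap moves by 0.5 kcal/mol in the median where a barrier moves by 0.7 kcal/mol (sizes alone), and by 1.8 kcal/mol or less in eight pairs of ten; where the gap is called at B3LYP-D3(BJ)/def2-SVP, in 208 pairs, the order holds at ωB97M-V/def2-TZVP in 181, turns in 2 and is too close to call in 25; this pair is among those counted. For a further pair of this class, what the gap is at B3LYP-D3(BJ)/def2-SVP serves as the estimate at ωB97M-V/def2-TZVP, and eight of ten stay within 1.8 kcal/mol of that; against a gap's 0.5 kcal/mol, a barrier's own median move is 0.7 kcal/mol: more, but not twice as much; how true either level is lies outside these numbers. Worked on this pair: a move of 1.8 kcal/mol, within the allowance of 1.8 kcal/mol; the order of the two is called at B3LYP-D3(BJ)/def2-SVP and too close to call at ωB97M-V/def2-TZVP.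

How often such an estimate holds was counted on some computed cases of the class; for further cases it may hold less often.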